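A: Start with the drawing, `C/[N:8]=[CH:2]/[CH:7]=[C:6](/c1cccc([N+](=O)[O-])c1)[CH3:5]`. C5 is a methyl carbon on C6, and C6 also bears the 3-nitrophenyl ring. C7 joins C6 to C2, and C2 is double-bonded to N8, which carries a methyl group.

B: And the other member?

A: It is `C/[N:8]=[CH:2]/[CH:7]=[C:6](\[CH3:5])c1cccc(C#N)c1`, the same chain with the 3-cyanophenyl ring on C6. The one change is a cyano group in place of the nitro group. The atoms that gain or lose a bond to H5 are C5 and N8. The ring stands on C6, next to C5, and the changed group sits further off, at the meta position of that ring.

B: What happens to the chain?

A: The step as drawn is `C/[N:8]=[CH:2]/[CH:7]=[C:6](/c1cccc([N+](=O)[O-])c1)[CH3:5]>>C[NH:8]/[CH:2]=[CH:7]\[C:6](c1cccc([N+](=O)[O-])c1)=[CH2:5]`. H5-C5 breaks and H5-N8 forms. C5-C6 rises to a double bond, C6-C7 drops to a single bond, C7-C2 rises to a double bond and C2-N8 drops to a single bond.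

B: What would one expect from the structures alone?

A: The forecaster reasoned that H5 would move toward N8 with some proton-like character. A small negative charge should then build near C5 and C6 at the transition state. An electron-withdrawing ring on C6 should therefore ease the shift slightly. The forecaster thought that the nitro group would help marginally more than the cyano group. The meta position should keep that influence remote. The forecaster concluded that the two barriers would be about the same, with the nitro member very slightly below the cyano member.

B: And the barriers?

A: Unless something else is named, barriers are counted from the reactant at its lowest located minimum and given in electronic energy, in the gas phase, at ωB97M-V/def2-TZVP//B3LYP-D3(BJ)/def2-SVP. The blind forecast that the two barriers would come out about the same does not hold: the barrier in electronic energy above the reactant at its lowest located minimum at ωB97M-V/def2-TZVP//B3LYP-D3(BJ)/def2-SVP in the gas phase for the 3-nitrophenyl member, 27.4 kcal/mol, is lower than that for the 3-cyanophenyl member, 29.2 kcal/mol.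

B: The size of the gap?

A: The blind forecast of 0.3 kcal/mol for the gap between the two barriers in electronic energy above the reactant at its lowest located minimum at ωB97M-V/def2-TZVP//B3LYP-D3(BJ)/def2-SVP in the gas phase came out 1.5 kcal/mol too small. Set side by side, the barrier in electronic energy above the reactant at its lowest located minimum at ωB97M-V/def2-TZVP//B3LYP-D3(BJ)/def2-SVP in the gas phase of the 3-cyanophenyl member lies 1.8 kcal/mol above that of the 3-nitrophenyl member.

B: The ring stands next to C5. The bonds to ask about are H5-C5, then H5-N8. How far has each come at the transition state of each member?

A: By bond order is meant the Wiberg bond order in the IAO basis, by charge the IAO charge, at B3LYP-D3(BJ)/def2-SVP. H5-C5 and H5-N8 are about equally far along at the transition state of the 3-nitrophenyl member, and at the transition state of the 3-cyanophenyl member, H5-C5 and H5-N8 are about equally far along.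

B: And the place of that saddle point on the path?

A: The transition state is central in both members.

B: What about the two members set against each other there, bond by bond and atom by atom?

A: The two members are about the same in the share of its change in bond order that H5-N8 has made, the share of its change in bond order that H5-C5 has made, the charge on H5, the charge on C5 and the charge on N8, all at the transition state.

B: Where does the step end?

A: The reaction energy in electronic energy between the reactant and the product, each at its lowest located minimum at ωB97M-V/def2-TZVP//B3LYP-D3(BJ)/def2-SVP in the gas phase for the 3-cyanophenyl member, 4.0 kcal/mol, is higher than that for the 3-nitrophenyl member, 1.7 kcal/mol.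

B: And the same pair of barriers with the method that made the geometries?

A: The barrier in electronic energy above the reactant at its lowest located minimum at B3LYP-D3(BJ)/def2-SVP in the gas phase for the 3-nitrophenyl member, 24.2 kcal/mol, and that for the 3-cyanophenyl member, 25.1 kcal/mol, are about the same.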